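The forecaster thought first of a cycloaddition that would close a six-membered ring between a diene and an alkene bearing an aldehyde group. What has to be known before anything else is which atom belongs to whom: partner A is `[CH2:8]=[CH:5][C:3]1=[CH:4]CCC1`, which bears C3, C4, C5 and C8, and partner B is `[CH2:1]=[CH:9]C=O`, which bears C1 and C9. As drawn, the bonds C8-C1 and C4-C9 form, and that is where the reasoning had to go.

The forecaster reasoned that the aldehyde group would bring the barrier down relative to a plain alkene. It mistakenly took the diene, which in fact prefers s-trans and must rotate to s-cis, to be already close to the shape it needs, and so reasoned that the cost of getting there should be small. The forecaster expected the price of bringing two molecules together to be added on top of the electronic climb. The forecaster argued that the bond to the carbon bearing the aldehyde group would close later, so that bond should be the longer of the two. The bond between the two methylene ends was expected to be the shorter one. The forecaster pictured long forming bonds and partners still close to their starting shapes, and it concluded that the transition state would be early.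

What is the saddle point made of? In the optimised structure the reacting atoms form a ring of six atoms, endo and with the aldehyde carbonyl group s-cis to the reacting double bond beside it, and there is a single imaginary frequency of 428i cm-1. How close have the two methylene ends come? The geometry has C8-C1 at 2.03 Å at the transition state. On this distance, the forecast of 2.12 Å for C8-C1 was 0.09 Å too long, which counts as a hit. And the other contact, at the ring carbon of partner A? There the calculation finds C4-C9 at 2.63 Å. The forecast of 2.45 Å for C4-C9 was 0.18 Å too short.

A length alone does not say how much bond there is, and a second measure is needed; by bond order is meant the Wiberg bond order in the IAO basis, by charge the IAO charge, at B3LYP-D3(BJ)/def2-SVP. By that measure, the bond order of C8-C1 at the transition state, 0.48, is larger than that of C4-C9, 0.19. How far is each on its way to the product? The count is that C8-C1 has covered 47% of the way to its product bond order at the transition state, and C4-C9 has covered 19% of the way to its product bond order. For the pair, the two forming bonds have made 33% of their change in bond order on average. Where on the path the saddle point lies is then the question, and the blind forecast that the transition state would be early holds: the transition state is early.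

Which way does charge move between the two molecules? The orbital energies come in here: the gap from the HOMO of partner B to the LUMO of partner A at B3LYP-D3(BJ)/def2-SVP, 6.4 eV, is larger than the gap from the HOMO of partner A to the LUMO of partner B at B3LYP-D3(BJ)/def2-SVP, 4.0 eV. At the saddle point itself, partner A has given up 0.17 e of charge at the transition state.

What remains is the height, and a height needs a convention: what follows is free energy (harmonic, 1 atm) at ωB97M-V/def2-TZVP on geometries from B3LYP-D3(BJ)/def2-SVP in the gas phase wherever nothing else is named, with each barrier counted from the separated molecules. What does it cost to bend the two molecules into place? The analysis says that the electronic distortion energy of partner A at B3LYP-D3(BJ)/def2-SVP in the gas phase, 17.0 kcal/mol, is larger than that of partner B, 10.9 kcal/mol. Against this stands an electronic interaction energy of -21.1 kcal/mol between the two distorted partners at the transition state at B3LYP-D3(BJ)/def2-SVP in the gas phase. How does the product side compare with the start? The calculation gives a reaction energy of -22.6 kcal/mol in free energy (harmonic, 1 atm) between the separate, relaxed molecules of the two sides at ωB97M-V/def2-TZVP//B3LYP-D3(BJ)/def2-SVP in the gas phase. How high, finally, is the saddle point? The climb comes out as a 30.0 kcal/mol barrier in free energy (harmonic, 1 atm) above the separated molecules at ωB97M-V/def2-TZVP//B3LYP-D3(BJ)/def2-SVP in the gas phase. Regarding the height, the blind forecast of 22.0 kcal/mol for the barrier in free energy (harmonic, 1 atm) above the separated molecules at ωB97M-V/def2-TZVP//B3LYP-D3(BJ)/def2-SVP in the gas phase was 8.0 kcal/mol too low.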